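Notes to self on this one. Reading the reactant `CC(C)C/[CH:4]=[CH:2]\[CH2:3][SiH3:6]` from the silicon end: Si6 carries three hydrogens and one carbon, the methylene C3. C3 has two hydrogens and is bonded to C2. C2 carries one hydrogen and is joined by the double bond to C4, and C4 has one hydrogen and the isobutyl group. The double bond is drawn cis, with C3 and the isobutyl group on the same side. So the reacting atoms are a three-carbon chain, C3, C2, C4, with silicon on one end and the isobutyl group on the other. With labels the reactant is `CC(C)C/[CH:4]=[CH:2]\[CH2:3][SiH3:6]`, and the whole step reads `CC(C)C/[CH:4]=[CH:2]\[CH2:3][SiH3:6]>>CC(C)C[C@H:4]([CH:2]=[CH2:3])[SiH3:6]`.

One molecule goes in and one comes out, an isomer, and nothing else takes part. At silicon, Si6-C4 forms and Si6-C3 breaks. In the same step, C3-C2 rises to a double bond and C2-C4 drops to a single bond. All three hydrogens stay on Si6, and no hydrogen changes atoms anywhere in the molecule.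

The product is `C=C[C@H]([SiH3])CC(C)C`, labelled `CC(C)C[C@H:4]([CH:2]=[CH2:3])[SiH3:6]`. C4 now holds four different groups: its hydrogen, the isobutyl group it started with, the silyl group, and a vinyl group made of C2 and C3. C3 is the terminal methylene of that vinyl group, with two hydrogens, and C2 keeps its one hydrogen. C4 is therefore a stereocentre, drawn with one configuration, and the reactant has no stereocentre. The cis double bond of the reactant is gone, and the double bond now stands at the chain end. Silicon and the isobutyl group began at opposite ends of the three-carbon chain and end up on the same carbon.

33 reactions that we have computed ourselves make up a card of this reaction's class: each, as drawn, a 1,3-silyl shift of an allylsilane, each with a path that joins its two ends; all of them start from an (E)- or (Z)-3-substituted allylsilane with three hydrogens on silicon, an (E)-3-substituted allyldimethylsilane, or an (E)-crotylsilane with two hydrogens and an aryl or tert-butyl group on silicon; the card was counted without this reaction, of which the same holds. Energies are electronic energies at ωB97M-V/def2-TZVP//B3LYP-D3(BJ)/def2-SVP in the gas phase; a barrier counts from the minimum at the reactant end of the path. From 45.4 kcal/mol to 49.9 kcal/mol run the middle eight tenths of the card's barriers; their median, 47.1 kcal/mol, is what the card estimates for this reaction. With each member left out in turn, the median of the others misses its barrier by 1.8 kcal/mol on the mean and comes within two kcal/mol for 76% of them. Computed for this reaction itself, the barrier is 49.8 kcal/mol. This barrier lies at the upper edge of the span in which eight of ten of the card's barriers lie. At 2.7 kcal/mol too low, the estimate's miss is larger than the card's mean error of 1.8 kcal/mol. At the saddle point, Si6-C4 measures 2.29 Å to 2.40 Å in eight of ten of the card's reactions; the estimate, their median, is 2.36 Å, the calculated length 2.35 Å, 0.01 Å apart; Si6-C3 measures 2.33 Å to 2.49 Å in eight of ten of the card's reactions; the estimate, their median, is 2.37 Å, the calculated length 2.35 Å, 0.02 Å apart. The saddle point is central, judged by how far the bond changes have come.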